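`C[C:3](Cl)=[CH2:10].FC(F)(F)c1cccc([C:7](=[O:8])[O:1][OH:2])c1`

On the alkene, C3 carries a chlorine and a methyl group, while C10 is a bare methylene end. On the peracid, a trifluoromethyl group sits on the aryl ring, and the ring carries C7, which holds the carbonyl oxygen O8 and the peroxide chain O1, O2, H2. The reaction as drawn is `C[C:3](Cl)=[CH2:10].FC(F)(F)c1cccc([C:7](=[O:8])[O:1][OH:2])c1>>C[C@:3]1(Cl)[CH2:10][O:2]1.FC(F)(F)c1cccc([C:7]([OH:8])=[O:1])c1`.

As drawn, from left to right, this step is an epoxidation of an alkene by a peracid (the Prilezhaev reaction).

The drawing tells which bonds have to change. O2 ends up in a three-membered ring with C3 and C10, so C10-O2 and C3-O2 form. O2-O1 breaks, O2-H2 breaks and H2-O8 forms. C10-C3 drops to a single bond. On the acid side, O1-C7 rises to a double bond and C7-O8 drops to a single bond.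

The forecaster reasoned that the chlorine on C3 would pull electron density out of the double bond and leave a poorer nucleophile. The forecaster thought that the methyl on C3 would partly offset this. The trifluoromethyl group should make the peroxide oxygen more electrophilic and lower the barrier somewhat. The forecaster argued that O2-O1 would register its change before C10-O2, because attack and cleavage should be coupled. The forecaster judged that the transition state would be central. The forecaster concluded that the path would run in one stage, with proton transfer and ring closure completing after the saddle and no second barrier.

Now to the calculation. Energies are given in electronic energy at B3LYP-D3(BJ)/def2-SVP in the gas phase, unless something else is named, and a barrier is counted from the complex of the two partners. For the bonds, by bond order is meant the Wiberg bond order in the IAO basis.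

Around O2, at 25% of the stretch of the path in which the bonds change the electronic energy at B3LYP-D3(BJ)/def2-SVP in the gas phase is 20.3 kcal/mol above the complex of the two partners, with C10-O2 at 2.06 Å (bond order 0.26), C3-O2 at 2.33 Å (0.15), H2-O8 at 1.67 Å (0.13), O2-H2 at 1.00 Å (0.73), O2-O1 at 1.74 Å (0.64).

Where does the transition state lie? The transition state comes at 35% of the stretch of the path in which the bonds change. The blind forecast that the transition state would be central does not hold: judged by how far the bond changes have come at the transition state, 27% on average (under 40% early, over 60% late), the transition state is early; the per cent of the stretch says where it lies on the way, which is another measure.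

How high is that saddle? In the calculation it carries a barrier of 30.4 kcal/mol in electronic energy above the complex of the two partners at ωB97M-V/def2-TZVP//B3LYP-D3(BJ)/def2-SVP in the gas phase. Beside it stands a barrier of 21.6 kcal/mol in electronic energy above the complex of the two partners at B3LYP-D3(BJ)/def2-SVP in the gas phase. The blind forecast of 18.0 kcal/mol for the barrier in electronic energy above the complex of the two partners at B3LYP-D3(BJ)/def2-SVP in the gas phase lies 3.6 kcal/mol under the calculated value.

Do the bonds change together or one after the other? Along the path C10-O2 changes before C3-O2, and along the path O2-O1 changes before H2-O8. For H2, along the path H2-O8 and O2-H2 change together. O2-O1 reaches half of its change at 36% of the stretch of the path in which the bonds change, and C10-O2 reaches half of its change at 39% of that stretch. The blind forecast that O2-O1 would change before C10-O2 along the path stays open: the calculation does not settle it. As for the shape of the path, the forecast that the path would run in one stage holds: the path has a single stage.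

Turn to C3-O2 and H2-O8: at 99% of the stretch of the path in which the bonds change the electronic energy at B3LYP-D3(BJ)/def2-SVP in the gas phase is 24.4 kcal/mol below the complex of the two partners, with C10-O2 at 1.41 Å (bond order 0.95), C3-O2 at 1.73 Å (0.74), H2-O8 at 1.00 Å (0.70), O2-H2 at 1.63 Å (0.15), O2-O1 at 2.36 Å (0.02).

At 99% of that stretch the path is not yet at its end: the energy there lies 30.3 kcal/mol above the minimum at the product end of the path. The calculation gives a reaction energy in electronic energy between the minima at the two ends of the path at B3LYP-D3(BJ)/def2-SVP in the gas phase that comes to -54.7 kcal/mol.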